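A: Take the bonds that change in `C(C[NH2+:2][C@@](c1n(c2cc(-c3ccccc3)ccc2c1)O)([O-:6])OC)C.[nH:5]1[c:10](=[O:3])cccc1>>c1ccccc1-c1ccc2cc([C@](OC)([NH:2]CCC)[OH:6])n(O)c2c1.c1c[n:5][c:10](cc1)[OH:3]`. O6-H5 and H2-O3 form; N2-H2 and N5-H5 break.

B: What sits on the reacting atoms on the left?

A: In the substrate, one tetrahedral carbon carries N2, O6, a methoxy group and a fused ring system whose ring nitrogen bears a hydroxy group. N2 also carries a propyl group and H2, and it has a positive formal charge. O6 has a negative formal charge. In the pyridone, H5 sits on N5, and C10, next to N5, has a double bond to O3.

B: So each partner offers two reacting atoms joined through one carbon: N2 and O6 through the tetrahedral carbon, N5 and O3 through C10. What differs on the right?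

A: In the products, O6 is a hydroxy oxygen, N2 has lost its charge, and N5 is a bare ring nitrogen. O3 carries the former H2, and O3-C10 falls to a single bond.

In kind, the step is a proton relay by way of 2-pyridone which converts a zwitterionic tetrahedral adduct into the neutral form.

B: Both hydrogens change partners in this one step. Where does each stand between its two heavy atoms at the transition state? Do they stand at the same stage?

A: For reference, the reactant has N2-H2 of length 1.04 Å at the reactant end of the path and N5-H5 at 1.05 Å in the path's first minimum. N5-H5 at the transition state, 1.35 Å, is longer than N2-H2, 1.12 Å. On the forming side, O6-H5 at the saddle, 1.15 Å, is shorter than H2-O3, 1.43 Å.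

B: And for scale, what do the new bonds measure in the product?

A: The computation returns O6-H5 measuring 1.00 Å at the path's end and H2-O3 at 1.00 Å in the path's last minimum.

B: Lengths between different atom pairs are hard to set side by side. What do the bond orders say?

A: Here, bond orders are Wiberg's, computed with GFN2-xTB. The breaking bonds appear as N2-H2 with a bond order of 0.65 at the saddle and N5-H5 with a bond order of 0.36. The forming bonds appear as O6-H5 with a bond order of 0.51 and H2-O3 with a bond order of 0.23.

B: What about the carbon-oxygen bond of the pyridone in that same structure?

A: The saddle point has O3-C10 with a bond order of 1.36.

B: Now the energies. How high is the saddle point?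

A: For the energies, the zero is the minimum on the reactant side, with gas-phase free energy (298 K and 1 atm, low modes after Grimme), where nothing else is named; at the start of the path the molecules form a single complex. OrbMol v2 (a neural network potential) yielded both energies and geometries. The climb comes out as a 3.1 kcal/mol barrier. A single initial conformer underlies the barrier.

B: And how do the two sides compare?

A: This step has a -0.2 kcal/mol reaction energy from one end of the path to the other, the products lying together as one complex. The potential mimics ωB97M-V with def2-TZVPD. A shift fitted to DFT on like steps lowered the energy of the saddle point by three tenths of a kcal/mol.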